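`FC(F)(F)[C:8]#[CH:7].C[S:6][OH:4]>>C[S@@:6](/[CH:7]=[CH:8]/C(F)(F)F)=[O:4]`

`O=[N+]([O-])c1ccc([C:8]#[CH:7])cc1.C[S:6][OH:4]>>C[S@@:6](/[CH:7]=[CH:8]/c1ccc([N+](=O)[O-])cc1)=[O:4]`

One class holds both reactions shown: taken from left to right as drawn, either one is a syn addition of a sulfenic acid to an alkyne over five centres, giving the vinyl sulfoxide.

The single change between the two structures is the group on C8: a trifluoromethyl group in the trifluoromethyl member, a 4-nitrophenyl group in the 4-nitrophenyl member. On the left-hand side of each reaction stand two molecules: a terminal alkyne, with C7 at its end and C8 carrying the group, and the sulfenic acid, in which S6 bears a methyl group and O4, and O4 bears H4. On the right-hand side stands one molecule, the vinyl sulfoxide, in which S6 carries the methyl group, O4 and C7. Two bonds are present on the right-hand side that are absent on the left-hand side: C8-H4 forms and C7-S6 forms. O4-H4 breaks. C8-C7 is a triple bond on the left-hand side and a double bond on the right-hand side; S6-O4 goes from a single bond to a double bond. The group is bonded directly to C8 on both sides: on an atom whose bonds change, and next to C7, which is bonded to S6 on the right-hand side. In the trifluoromethyl member, the carbon of the group is the atom attached to C8. In the 4-nitrophenyl member, a ring carbon is attached to C8, and the nitro group stands at the opposite ring position.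

Which member has the lower, that is the more negative, reaction energy is said only for differences above 1.0 kcal/mol; gas phase and electronic energy are common to the four reaction energies; reactants and products keep the structures optimised at B3LYP-D3(BJ)/def2-SVP, at whichever level their energy is computed; one definition serves both members: right-hand side less left-hand side, taken between the separate, relaxed molecules of the two sides. The trifluoromethyl member has a reaction energy of -32.3 kcal/mol at B3LYP-D3(BJ)/def2-SVP, the 4-nitrophenyl member one of -26.5 kcal/mol: the trifluoromethyl member is lower in reaction energy by 5.8 kcal/mol. At B3LYP-D3(BJ)/def2-TZVP the trifluoromethyl member shows a reaction energy of -39.2 kcal/mol, the 4-nitrophenyl member one of -33.0 kcal/mol; the trifluoromethyl member's reaction energy is the lower of the two, by 6.2 kcal/mol. The difference, the 4-nitrophenyl member's reaction energy less the trifluoromethyl member's, is what a formal exchange would cost or give: the 4-nitrophenyl member's reaction forwards together with the trifluoromethyl member's backwards. From B3LYP-D3(BJ)/def2-SVP to B3LYP-D3(BJ)/def2-TZVP, -6.9 kcal/mol is the shift of the trifluoromethyl member's reaction energy and -6.5 kcal/mol that of the 4-nitrophenyl member's: the difference goes from +5.8 kcal/mol to +6.2 kcal/mol, a change of 0.4 kcal/mol. The count for this class covers 217 pairs built from 172 reactions: a reaction energy shifts by 5.9 kcal/mol in the median, a difference by 0.4 kcal/mol (sizes only); eight in ten differences change by 1.2 kcal/mol at most; of 144 pairs with a lower member at B3LYP-D3(BJ)/def2-SVP, that member is still the lower at B3LYP-D3(BJ)/def2-TZVP in 120, the other one in none, and the call is too close in 24; this pair was itself counted. For one more pair from the class, estimate the difference at B3LYP-D3(BJ)/def2-TZVP by the one at B3LYP-D3(BJ)/def2-SVP; eight times out of ten the two lie within 1.2 kcal/mol; the ranking is kept in 120 of 144 ranked pairs; for a single reaction energy the median shift is 5.9 kcal/mol, two times the difference's 0.4 kcal/mol or more; agreement between the two settings is counted; the accuracy of either level is a separate matter. Carried over unchanged, this pair's difference would be off by 0.4 kcal/mol, within the 1.2 kcal/mol allowed; and the trifluoromethyl member keeps the lower reaction energy from B3LYP-D3(BJ)/def2-SVP to B3LYP-D3(BJ)/def2-TZVP.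

How often such an estimate holds was counted on some computed cases of the class; for further cases it may hold less often.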